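Start with what sits around the reacting atoms. In `Clc1ccccc1[C:8]#[N+:9][O-:4]` the carbon C8 carries a phenyl ring with a chlorine next to the point of attachment, and it is joined through N9 to the oxygen O4, which bears the formal negative charge. In `C[C:1](F)=[CH2:5]` the carbon C1 carries a methyl group and a fluorine, while C5 is a plain methylene end. The product `C[C@@:1]1(F)[C:8](c2ccccc2Cl)=[N:9][O:4][CH2:5]1` is a ring in which C8-C1 forms and O4-C5 forms. The reacting atoms make a ring of five at the saddle point. C1 ends up with four different neighbours, none of them hydrogen.

From the structures the forecaster reasoned that the fluorine made C1 the end of the alkene that pairs with C8, which is probably mistaken, as a fluorine there would normally favour pairing C1 with O4. It thought that the chlorine close to C8 and the two groups on C1 should make the approach harder than with a simple terminal alkene. The forecaster concluded that the fluorine would keep the barrier from going much beyond the usual range. For the reaction energy, the forecaster expected a large release from trading multiple bonds for two single bonds. It reasoned that the loss of charge separation would add to this, and that the fully substituted C1 would take away only a small amount.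

A convention comes before any energy: barriers are counted from the separated molecules; unless something else is named they are given in electronic energy, in the gas phase, at ωB97M-V/def2-TZVP//B3LYP-D3(BJ)/def2-SVP. For this saddle point the calculation gives a barrier in electronic energy above the separated molecules at ωB97M-V/def2-TZVP//B3LYP-D3(BJ)/def2-SVP in the gas phase that comes to 18.2 kcal/mol. The blind forecast of 14.5 kcal/mol for the barrier in electronic energy above the separated molecules at ωB97M-V/def2-TZVP//B3LYP-D3(BJ)/def2-SVP in the gas phase lies 3.7 kcal/mol under the calculated value. On the product side, the blind forecast of -44.0 kcal/mol for the reaction energy in electronic energy between the separate, relaxed molecules of the two sides at ωB97M-V/def2-TZVP//B3LYP-D3(BJ)/def2-SVP in the gas phase lies 0.4 kcal/mol over the calculated value and counts as a hit.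

That same saddle point can be quoted in other kinds of energy. With the vibrational ground level counted in, going from electronic energy to electronic energy with zero-point energy at B3LYP-D3(BJ)/def2-SVP in the gas phase moves the barrier, counted from the separated molecules, by 0.6 kcal/mol, which counts as about the same. For the thermal step, going from electronic energy to enthalpy at B3LYP-D3(BJ)/def2-SVP in the gas phase moves the barrier, counted from the separated molecules, by 0.2 kcal/mol, which counts as about the same. The free energy is a different matter, and here one finds a barrier in free energy (harmonic, 1 atm) above the separated molecules at ωB97M-V/def2-TZVP//B3LYP-D3(BJ)/def2-SVP in the gas phase that comes to 31.5 kcal/mol. In the treatment of low modes after Grimme, each vibration's entropy lies between that of a harmonic oscillator and that of a free rotor, the softer vibrations lying closer to the rotor, while zero-point energy and enthalpy stay harmonic. Handled that way, the result is a barrier in free energy (low modes after Grimme, 1 atm) above the separated molecules at ωB97M-V/def2-TZVP//B3LYP-D3(BJ)/def2-SVP in the gas phase that comes to 32.3 kcal/mol. Changing the standard state as well leaves a barrier in free energy (low modes after Grimme, 1 M) above the separated molecules at ωB97M-V/def2-TZVP//B3LYP-D3(BJ)/def2-SVP in the gas phase that comes to 30.4 kcal/mol.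

Next the method, with the structures left as they are: on the geometries optimised at B3LYP-D3(BJ)/def2-SVP, the saddle point's and those of the minima on both sides, the barrier in electronic energy above the separated molecules in the gas phase comes to 13.7 kcal/mol at B3LYP-D3(BJ)/def2-SVP, 17.0 kcal/mol at B3LYP-D3(BJ)/def2-TZVP, 17.6 kcal/mol at ωB97X-D/def2-SVP and 18.2 kcal/mol at ωB97M-V/def2-TZVP. Against the geometry's own method, set against B3LYP-D3(BJ)/def2-SVP, B3LYP-D3(BJ)/def2-TZVP//B3LYP-D3(BJ)/def2-SVP raises the barrier, counted from the separated molecules, by 3.3 kcal/mol, both in electronic energy in the gas phase. With the other functional, set against B3LYP-D3(BJ)/def2-SVP, ωB97X-D/def2-SVP//B3LYP-D3(BJ)/def2-SVP raises the barrier, counted from the separated molecules, by 3.9 kcal/mol, both in electronic energy in the gas phase.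

The surroundings come at the end. For the polar medium, going from the gas phase to the SMD (solvation model based on density) continuum model of acetonitrile at B3LYP-D3(BJ)/def2-SVP, in electronic energy, raises the barrier, counted from the separated molecules, by 1.4 kcal/mol. For the other one, going from the gas phase to the SMD (solvation model based on density) continuum model of toluene at B3LYP-D3(BJ)/def2-SVP, in electronic energy, raises the barrier, counted from the separated molecules, by 1.5 kcal/mol.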